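The ring in which the bonds change is, at the saddle point of `C[Si](C)(C)[N:3]=[N+:5]=[N-:1].COCC[C:8]#[CH:7]>>COCC[c:8]1[n:1][n:5][n:3]([Si](C)(C)C)[cH:7]1`, a ring of five atoms: N3, N5, N1, C8 and C7. On the left of the drawing, N3 of the azide carries the trimethylsilyl group and N1 is its end nitrogen. In the alkyne, C7 carries the hydrogen and C8 carries the methoxyethyl chain. Two bonds form, N3-C7 and N1-C8. The product therefore has the silyl group on a nitrogen bonded to the carbon with the hydrogen, and the chain on the carbon bonded to the end nitrogen. The step drawn here, read from left to right, is a 1,3-dipolar cycloaddition of an azide to an alkyne.

The saddle point and the minima on both sides were optimised at B3LYP-D3(BJ)/def2-SVP, and every other level discussed here is a single point on those structures. Two questions are open for this one case. How high is the barrier at each level, and how far does each single point stand from the level of the geometry?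

In what follows, unless the sentence names something else, read every energy as electronic energy at B3LYP-D3(BJ)/def2-SVP in the gas phase and every barrier as measured from the separated molecules. For the level of the geometry, the calculation finds an 18.7 kcal/mol barrier in electronic energy above the separated molecules at B3LYP-D3(BJ)/def2-SVP in the gas phase. The single point that shares its basis set with that level yields a 25.7 kcal/mol barrier in electronic energy above the separated molecules at B3LYP/def2-SVP//B3LYP-D3(BJ)/def2-SVP in the gas phase. The three remaining levels differ from the level of the geometry in both functional and basis set. The first of them yields a 24.0 kcal/mol barrier in electronic energy above the separated molecules at M06-2X/6-311+G(d,p)//B3LYP-D3(BJ)/def2-SVP in the gas phase. The second puts the saddle point at a 24.5 kcal/mol barrier in electronic energy above the separated molecules at ωB97M-V/def2-TZVP//B3LYP-D3(BJ)/def2-SVP in the gas phase. The third assigns the step a 26.7 kcal/mol barrier in electronic energy above the separated molecules at ωB97X-D/def2-TZVP//B3LYP-D3(BJ)/def2-SVP in the gas phase.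

Now the far end of the step, the product `COCCc1cn([Si](C)(C)C)nn1`. In the same order of levels, the level of the geometry assigns the step a reaction energy of -66.3 kcal/mol in electronic energy between the separate, relaxed molecules of the two sides at B3LYP-D3(BJ)/def2-SVP in the gas phase. The single point on the shared basis set yields a reaction energy of -59.7 kcal/mol in electronic energy between the separate, relaxed molecules of the two sides at B3LYP/def2-SVP//B3LYP-D3(BJ)/def2-SVP in the gas phase. The next level yields a reaction energy of -66.3 kcal/mol in electronic energy between the separate, relaxed molecules of the two sides at M06-2X/6-311+G(d,p)//B3LYP-D3(BJ)/def2-SVP in the gas phase. Its neighbour in the order yields a reaction energy of -66.2 kcal/mol in electronic energy between the separate, relaxed molecules of the two sides at ωB97M-V/def2-TZVP//B3LYP-D3(BJ)/def2-SVP in the gas phase. The closing level of the series yields a reaction energy of -65.0 kcal/mol in electronic energy between the separate, relaxed molecules of the two sides at ωB97X-D/def2-TZVP//B3LYP-D3(BJ)/def2-SVP in the gas phase.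

That leaves the second question, which concerns the barrier alone and takes the level of the geometry as its reference. On the shared basis set, going from B3LYP-D3(BJ)/def2-SVP to B3LYP/def2-SVP//B3LYP-D3(BJ)/def2-SVP, in electronic energy in the gas phase, raises the barrier, counted from the separated molecules, by 7.0 kcal/mol. Turning to the remaining levels, going from B3LYP-D3(BJ)/def2-SVP to M06-2X/6-311+G(d,p)//B3LYP-D3(BJ)/def2-SVP, in electronic energy in the gas phase, raises the barrier, counted from the separated molecules, by 5.3 kcal/mol. Next in the order, going from B3LYP-D3(BJ)/def2-SVP to ωB97M-V/def2-TZVP//B3LYP-D3(BJ)/def2-SVP, in electronic energy in the gas phase, raises the barrier, counted from the separated molecules, by 5.8 kcal/mol. Finally, going from B3LYP-D3(BJ)/def2-SVP to ωB97X-D/def2-TZVP//B3LYP-D3(BJ)/def2-SVP, in electronic energy in the gas phase, raises the barrier, counted from the separated molecules, by 8.0 kcal/mol.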